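Problem. The reaction is `[H]/[N:2]=[C:5](\C#N)[O:3][CH2:1][CH3:4]>>[CH2:4]=[CH2:1].N#C[C:5]([NH2:2])=[O:3]`: the reactant `[H]/N=C(\C#N)OCC` gives ethene and the cyano-substituted amide `N#CC(N)=O`. How high is the barrier above the reactant, and what kind of transition state does the step have? The answer is wanted in the following convention. The energies at B97-D3/def2-mSVP are electronic energies with zero-point energy in the gas phase, each side as the set optimised it, the molecules of a side together as one complex: the energies and the saddle point come from the data set of Grambow, Pattanaik and Green, which checked that the motion of the imaginary mode fits the bonds that change and reports no path followed down from the saddle point. Ours, at B3LYP-D3(BJ)/def2-SVP on the set's geometries, are the bond orders (Wiberg, IAO basis), the IAO charges and any energy named at that level.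

Which bonds change? Reading the drawn structures, H4 sits on C4 in the reactant and on N2 in the product. N2-H4 forms, C4-H4 breaks and C1-O3 breaks. C4-C1 rises to a double bond, O3-C5 rises to a double bond, and C5-N2 drops to a single bond. The reacting atoms N2, C5, O3, C1, C4 and H4 form a ring of six atoms at the transition state.

What would one expect for the barrier? The forecaster reasoned that the imine nitrogen is a stronger base than a carbonyl oxygen and that turning the imidate into an amide is favourable. It reasoned that both factors should place the barrier below that of a comparable ethyl ester elimination. The cyano group was expected to weaken the base and improve the leaving group, with a small net lowering expected. The forecaster thought that the primary C1 offers little support for positive charge. It also expected the functional and the zero-point correction to take something off.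

What would one expect for the geometry? The forecaster expected a clearly stretched carbon-oxygen bond. It expected H4 to lie roughly between C4 and N2, slightly closer to carbon, because it judged the reaction to be close to thermoneutral.

How high is the barrier? The calculation gives a 33.8 kcal/mol barrier above the reactant. On this energy, the blind forecast of 37.0 kcal/mol for the barrier lies 3.2 kcal/mol over the calculated value. The two sides are compared by a reaction energy that comes to 0.4 kcal/mol. For the back reaction there is a reverse barrier of 33.4 kcal/mol above the products' complex.

What does the saddle point look like? The optimised structure has 1.38 Å for N2-H4 and 1.32 Å for C4-H4 and 2.01 Å for C1-O3 at the transition state. For the new bond to nitrogen: the forecast of 1.40 Å for N2-H4 is 0.02 Å longer than the calculated value and counts as a hit. The forecast of 2.00 Å for C1-O3 is 0.01 Å shorter than the calculated value and counts as a hit.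

How far have the bonds changed there? In bond-order terms, on average the three forming and breaking bonds stand at 51% of their change in bond order, and this is a central transition state.

Answer: a barrier of 33.8 kcal/mol above the reactant at B97-D3/def2-mSVP; a central transition state.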